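The bonds to be made and broken stand in the labelled reaction `[N-:8]=[N+:3]=[O:7].COB(OC)[C:6]#[CH:4]>>COB(OC)[c:6]1[n:8][n:3][o:7][cH:4]1`. As drawn, from left to right, this step is a 1,3-dipolar cycloaddition of nitrous oxide to an alkyne. Nitrous oxide, `[N-:8]=[N+:3]=[O:7]`, is an open chain of three atoms: N8 at one end carries the formal negative charge, N3 in the middle carries the formal positive charge, and O7 at the other end is uncharged. N3 is drawn with a double bond to each neighbour. The alkyne, `COB(OC)[C:6]#[CH:4]`, has its triple bond between C4 and C6. C4 carries one hydrogen, while C6 carries a boron atom that bears two methoxy groups. The product, `COB(OC)[c:6]1[n:8][n:3][o:7][cH:4]1`, is a single molecule with a ring of five atoms, running from C6 through N8, N3, O7 and C4 back to C6, and it has no formal charge on any atom. Two bonds form: O7-C4 joins the oxygen end of the chain to the hydrogen-bearing carbon, and N8-C6 joins the negatively charged nitrogen end to the boron-bearing carbon. No pair of bonded atoms is parted: O7-N3, N3-N8 and C4-C6 stand in the product as ring bonds, in place of the double and triple bonds of the left side. Each reaction energy is taken between the separate, relaxed molecules of the two sides; both levels are run on one set of geometries, from B3LYP-D3(BJ)/def2-SVP; electronic energies in the gas phase are used throughout. This step's reaction energy reads -38.9 kcal/mol at B3LYP/def2-SVP and -42.9 kcal/mol at B3LYP-D3(BJ)/def2-SVP; that is a shift of -4.0 kcal/mol. Over 119 counted steps of this class, the median shift is -4.3 kcal/mol and eight of ten fall between -6.0 kcal/mol and -3.9 kcal/mol; this step is among those counted and lies inside that span. As to a further step of the class, the reaction energy at B3LYP-D3(BJ)/def2-SVP is estimated as the one at B3LYP/def2-SVP less 4.3 kcal/mol, with a margin of 1.7 kcal/mol (how far that span reaches from its median); it is the shift's spread that the margin measures: how near either level comes to the true value is another matter. On this step: -38.9 kcal/mol less 4.3 kcal/mol gives -43.2 kcal/mol, against -42.9 kcal/mol at B3LYP-D3(BJ)/def2-SVP; the two values lie 0.3 kcal/mol apart, inside the margin; the rule aside, 4.0 kcal/mol separates the value at B3LYP/def2-SVP from the value at B3LYP-D3(BJ)/def2-SVP.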